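Problem as set: `[CH-:5]=[NH2+:6].[H]/N=[C:7](\C)[NH:9]C#N>>[H]/N=[C:7](\C)[CH:5]([NH:9]C#N)[NH2:6]`. How high is the barrier of this step, and is the transition state early, central or late? Convention for the answer: the level is B3LYP-D3/TZVP in the gas phase and the energies are given in electronic energy, unless something else is named; a barrier is counted from the separate reactants, each as the data set optimised it on its own. The energies are the RGD1 data set's own, at B3LYP-D3/TZVP; the set assigned the saddle point to this reaction with a trained classifier and reports no path followed from it at a DFT level; bond orders and charges are ours, at B3LYP-D3(BJ)/def2-SVP on the data set's geometries.

Solution, from the structures. The reactants are `[CH-:5]=[NH2+:6]` and `[H]/N=[C:7](\C)[NH:9]C#N`, and the product is the single molecule `[H]/N=[C:7](\C)[CH:5]([NH2:6])[NH:9]C#N`. In the small reactant C5 bears one hydrogen and a formal negative charge, and its neighbour N6 bears the formal positive charge. In the other reactant C7 bears a methyl group, an imine nitrogen and N9, and N9 bears a hydrogen and the cyano group. In the product C5 sits between C7 and N9. So C5-C7 forms, C5-N9 forms and N9-C7 breaks. The three reacting atoms C5, C7 and N9 make a ring of three at the saddle point. Three questions remain: which of the two new contacts is tighter there, how far the bonds have changed, and what it costs.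

What one would expect from the structures alone. The forecaster reasoned that C5 acts as a nucleophilic carbon with a lone pair. It reasoned that C7 should be the electrophilic site, because it stands between two nitrogens. The forecaster pictured C5 closing in on C7, and it expected N9 to swing over to C5 only once N9 was partly detached. The carbon-carbon contact was thus expected to be the tight one and the carbon-nitrogen contact the wide one. On the cost, the forecaster argued that the amino group should tame the carbene and that a ring of three should cost something. It thought that the electrophilic carbon and a good leaving nitrogen would keep the price moderate.

Now the geometry. The calculation gives C5-C7 at 2.10 Å and C5-N9 at 1.65 Å and N9-C7 at 1.49 Å at the transition state. On the carbon-carbon contact: the forecast of 2.05 Å for C5-C7 was 0.05 Å too short, which counts as a hit. On the carbon-nitrogen contact: the forecast of 2.45 Å for C5-N9 was 0.80 Å too long. A note to self on the two bonds at N9: C5-N9 at the transition state, 1.65 Å, is longer than N9-C7, 1.49 Å.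

Next, how far each bond has changed. For the definitions: bond orders are Wiberg bond orders in the IAO basis and charges are IAO charges, at B3LYP-D3(BJ)/def2-SVP on the data set's geometries. For the two new bonds, the bond order of C5-C7 at the transition state, 0.36, is smaller than that of C5-N9, 0.62. The calculation also gives N9-C7 with a bond order of 0.84 at the transition state and C5-N6 with a bond order of 1.30. As shares of the change: C5-N9 has made 67% of its change in bond order, and C5-C7 has made 39% of its change in bond order. For the breaking bond, N9-C7 has made 22% of its change in bond order. Two comparisons can be made: at the transition state, C5-N9 is further along than C5-C7, and C5-N9 is further along than N9-C7 at the transition state. The charges that the calculation gives are a charge of -0.24 e on C5 at the transition state, a charge of 0.24 e on C7 and a charge of -0.15 e on N9. On the position of the saddle point: the three forming and breaking bonds have made 42% of their change in bond order on average, and the transition state is central.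

Last, the energies. For the forward direction the calculation gives a barrier of 41.1 kcal/mol in electronic energy at B3LYP-D3/TZVP in the gas phase (above the separate reactants, each as the data set optimised it on its own). On this number: the blind forecast of 18.0 kcal/mol for the barrier in electronic energy at B3LYP-D3/TZVP in the gas phase (above the separate reactants, each as the data set optimised it on its own) was 23.1 kcal/mol too low. Across the whole step the calculation gives a reaction energy of -49.9 kcal/mol in electronic energy at B3LYP-D3/TZVP in the gas phase (between the molecules of the two sides, each as the data set optimised it on its own). For the way back the calculation gives a reverse barrier in electronic energy at B3LYP-D3/TZVP in the gas phase (above the product as the data set optimised it on its own) that comes to 91.0 kcal/mol.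

Answer: a barrier of 41.1 kcal/mol in electronic energy at B3LYP-D3/TZVP in the gas phase (above the separate reactants, each as the data set optimised it on its own); a central transition state.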